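`C[C:4](=[O:5])[SiH2:3]C1CCCC1`

Si3-O5 has to form and Si3-C4 has to break, and the labelled atoms stand in the reaction as drawn: `C[C:4](=[O:5])[SiH2:3]C1CCCC1>>C[C:4][O:5][SiH2:3]C1CCCC1`. The step drawn here, read from left to right, is a 1,2-shift of silicon from carbon to oxygen in an acylsilane.

The reactant is a neutral molecule with its three labelled atoms in a chain: Si3, C4, O5. C4 is a carbonyl carbon. It holds O5 by a double bond, and it holds a methyl group and Si3 by single bonds. O5 has no other neighbour. Si3 carries two hydrogens, and its remaining bond goes to a carbon of a cyclopentane ring. That ring has five carbons, none of them labelled, and it is drawn the same way on both sides of the arrow, as is the methyl group. No hydrogen sits on C4 or O5 on either side, and the two hydrogens on silicon stay there. Both sides hold the same atoms, with no formal charge drawn anywhere.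

Three bonds between the labelled atoms change. Si3-O5 forms, Si3-C4 breaks, and C4-O5 drops to a single bond. In the product, silicon bears O5 in the place of C4, and O5 now links Si3 and C4 through two single bonds. C4 now bears two bonds and no hydrogen: one to the methyl carbon and one to O5.

Gas phase, electronic energies, barriers from the reactant at its lowest located minimum; the geometries come from B3LYP-D3(BJ)/def2-SVP. +0.4 kcal/mol: by so much this step's barrier moves from B3LYP/def2-SVP, 36.4 kcal/mol, to B3LYP-D3(BJ)/def2-SVP, 36.8 kcal/mol. Eight of ten of the 43 steps of its class computed alike show a move between +0.5 kcal/mol and +2.1 kcal/mol, with a median of +1.4 kcal/mol: this step lies under the lower end of that span. In eight of ten or more of these steps the class's median, added to the barrier at B3LYP/def2-SVP, gave the barrier at B3LYP-D3(BJ)/def2-SVP to within 0.9 kcal/mol: on a next step of the class computed alike allow for that much. For this step the sum is 37.8 kcal/mol and the barrier at B3LYP-D3(BJ)/def2-SVP 36.8 kcal/mol: 1.0 kcal/mol apart, outside the allowance; taken as it is, the barrier at B3LYP/def2-SVP misses that at B3LYP-D3(BJ)/def2-SVP by 0.4 kcal/mol; this step is itself among the 43 steps counted.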